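When `C[CH:2]=[N+:9]=[N-:1]` closes a ring with `[CH:3]#[C:6]CC[Si](C)(C)C`, which orientation of the two molecules has the smaller barrier, and in what do the two transition states differ?

The ring in which the bonds change holds five atoms on either path: C2, N9 and N1 of the first molecule, C3 and C6 of the second. C2 carries a methyl group and a hydrogen, and N9 stands between C2 and the terminal nitrogen N1. C6 and C3 are joined by the triple bond. C6 carries the chain that ends in the trimethylsilyl group, and C3 carries a hydrogen.

The three-atom unit can meet these two carbons in two ways. One way is drawn as `C[CH:2]=[N+:9]=[N-:1].C[Si](C)(C)CC[C:6]#[CH:3]>>C[Si](C)(C)CC[C:6]1=[CH:3][C@H:2](C)[N:9]=[N:1]1`. Here C2-C3 and N1-C6 form, and the carbon with the chain ends up bonded to nitrogen. The other way is drawn as `C[CH:2]=[N+:9]=[N-:1].C[Si](C)(C)CC[C:6]#[CH:3]>>C[Si](C)(C)CC[C:6]1=[CH:3][N:1]=[N:9][C@H:2]1C`. Here C2-C6 and N1-C3 form, and the carbon with the chain ends up bonded to C2, the carbon with the methyl group. On both paths two bonds form and C2-N9 drops to a single bond. C3-C6, a triple bond in the starting molecule, is a double bond in the ring. The two products are isomers, each with a five-membered ring.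

Three questions are open. How far have the new bonds come at each transition state? How high is each barrier? What else sets the two transition states apart?

The bond orders are of Wiberg's kind, in the IAO basis, at B3LYP-D3(BJ)/def2-SVP. Take the path that joins C2 to C3 and N1 to C6. C2-C3 has made 29% of its change in bond order at the transition state of the substituted carbon at nitrogen path, and N1-C6 has made 21% of its change in bond order. Now take the path that joins C2 to C6 and N1 to C3. C2-C6 has made 29% of its change in bond order at the transition state of the substituted carbon at carbon path, and N1-C3 has made 23% of its change in bond order.

With both transition states in view, the question of height comes next. The setting, unless another is named: electronic energy, ωB97M-V/def2-TZVP//B3LYP-D3(BJ)/def2-SVP, the gas phase, with a barrier measured from the separated molecules. Going from the substituted carbon at carbon path to the substituted carbon at nitrogen path lowers the barrier in electronic energy above the separated molecules at ωB97M-V/def2-TZVP//B3LYP-D3(BJ)/def2-SVP in the gas phase by 1.4 kcal/mol, from 15.8 kcal/mol to 14.4 kcal/mol. For this fork, the substituted carbon at nitrogen path is favoured over the substituted carbon at carbon path, of the paths computed.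

What of the two products? The reaction energy in electronic energy between the separate, relaxed molecules of the two sides at ωB97M-V/def2-TZVP//B3LYP-D3(BJ)/def2-SVP in the gas phase on the substituted carbon at carbon path, -59.5 kcal/mol, and that on the substituted carbon at nitrogen path, -60.0 kcal/mol, are about the same.

Where does each transition state stand on its path? The transition state is early in both paths. How far have the two forming bonds come on average? The mean share of their change in bond order that the two forming bonds have made at the transition state of the substituted carbon at carbon path, 26%, and that at the transition state of the substituted carbon at nitrogen path, 25%, are about the same. How evenly do the two new bonds share their change? The synchronicity at the transition state of the substituted carbon at carbon path, 0.89, is larger than that at the transition state of the substituted carbon at nitrogen path, 0.83.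

What does the comparison of barriers look like at the level of the geometries? The barrier in electronic energy above the separated molecules at B3LYP-D3(BJ)/def2-SVP in the gas phase on the substituted carbon at carbon path, 12.8 kcal/mol, is higher than that on the substituted carbon at nitrogen path, 10.5 kcal/mol.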